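The question is how high the barrier of the step below stands, and which number "the barrier" means for one saddle point.

In `C/[CH:2]=[CH:3]/[CH:7]=[CH:1]/Cl.CC(=O)OC[CH:6]=[O:5]>>CC(=O)OC[C@H:6]1[C@@H:1](Cl)[CH:7]=[CH:3][C@@H:2](C)[O:5]1` the chlorine sits on C1 and the methyl group on C2, the two ends of the chain C2, C3, C7, C1. The aldehyde carbon is C6, its oxygen is O5, and the acetoxymethyl group sits on C6. C1-C6 and C2-O5 form as new bonds and close a ring of six atoms. C6-O5 drops to a single bond. C1-C7 and C3-C2 drop to single bonds, and C7-C3 rises to a double bond.

As drawn, from left to right, this step is a hetero-Diels-Alder reaction of a diene with a heterodienophile.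

The forecaster reasoned that the chlorine and the methyl group would do little to activate the diene. The forecaster judged that the ester group would give the carbonyl no conjugative activation. It reasoned that the carbonyl would be a poorer dienophile than an activated alkene, and that the barrier would be raised by it. For the reaction energy the forecaster argued that losing the strong carbon-oxygen pi bond should limit what the step releases. It expected the new cyclic ether to keep the step downhill in electronic energy.

The setting, unless another is named: electronic energy, ωB97M-V/def2-TZVP//B3LYP-D3(BJ)/def2-SVP, the gas phase, with a barrier measured from the separated molecules.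

The calculation gives a 20.4 kcal/mol barrier at ωB97M-V/def2-TZVP//B3LYP-D3(BJ)/def2-SVP in the gas phase, in electronic energy, above the separated molecules.

The blind forecast of 28.0 kcal/mol for the barrier in electronic energy above the separated molecules at ωB97M-V/def2-TZVP//B3LYP-D3(BJ)/def2-SVP in the gas phase turned out 7.6 kcal/mol too high.

Every number that comes now belongs to this same saddle point, and the kind of energy is the first thing to vary. The first correction is zero-point energy, which brings a 22.6 kcal/mol barrier at ωB97M-V/def2-TZVP//B3LYP-D3(BJ)/def2-SVP in the gas phase, in electronic energy with zero-point energy, above the separated molecules. Enthalpy comes next, with a 21.6 kcal/mol barrier at ωB97M-V/def2-TZVP//B3LYP-D3(BJ)/def2-SVP in the gas phase, in enthalpy, above the separated molecules. Free energy then brings a 36.7 kcal/mol barrier at ωB97M-V/def2-TZVP//B3LYP-D3(BJ)/def2-SVP in the gas phase, in free energy (harmonic, 1 atm), above the separated molecules. The treatment of the low modes gives a 37.2 kcal/mol barrier at ωB97M-V/def2-TZVP//B3LYP-D3(BJ)/def2-SVP in the gas phase, in free energy (low modes after Grimme, 1 atm), above the separated molecules.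

A standard state is the reference concentration for which the free energy of dissolved molecules is quoted. Changing it leads to a 34.8 kcal/mol barrier at ωB97M-V/def2-TZVP//B3LYP-D3(BJ)/def2-SVP in the gas phase, in free energy (harmonic, 1 M), above the separated molecules. With the low modes treated as before, the same change leads to a 35.3 kcal/mol barrier at ωB97M-V/def2-TZVP//B3LYP-D3(BJ)/def2-SVP in the gas phase, in free energy (low modes after Grimme, 1 M), above the separated molecules.

The level of theory is the second thing to vary. Level after level on the same structures (the saddle point and the minima on both sides, from B3LYP-D3(BJ)/def2-SVP), the barrier in electronic energy above the separated molecules in the gas phase reads 13.9 kcal/mol at B3LYP-D3(BJ)/def2-SVP, 25.2 kcal/mol at B3LYP/6-31G(d), 14.2 kcal/mol at B3LYP-D3(BJ)/6-31G(d), 21.0 kcal/mol at M06-2X/def2-TZVP and 20.4 kcal/mol at ωB97M-V/def2-TZVP. Taking the shifts one at a time, set against B3LYP-D3(BJ)/def2-SVP, B3LYP/6-31G(d)//B3LYP-D3(BJ)/def2-SVP raises the barrier, counted from the separated molecules, by 11.3 kcal/mol; both barriers are in electronic energy in the gas phase. Next, set against B3LYP-D3(BJ)/def2-SVP, B3LYP-D3(BJ)/6-31G(d)//B3LYP-D3(BJ)/def2-SVP moves the barrier, counted from the separated molecules, by 0.3 kcal/mol: the two values count as about the same; both barriers are in electronic energy in the gas phase. Last among the levels, set against B3LYP-D3(BJ)/def2-SVP, M06-2X/def2-TZVP//B3LYP-D3(BJ)/def2-SVP raises the barrier, counted from the separated molecules, by 7.1 kcal/mol; both barriers are in electronic energy in the gas phase.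

Two solvents, each in two continuum models, close the settings. First, the barrier, counted from the separated molecules, rises by 1.7 kcal/mol on the way from the gas phase into a conductor-like polarizable continuum model of toluene, at B3LYP-D3(BJ)/def2-SVP, in electronic energy. Next, the barrier, counted from the separated molecules, rises by 2.4 kcal/mol on the way from the gas phase into the SMD (solvation model based on density) continuum model of toluene, at B3LYP-D3(BJ)/def2-SVP, in electronic energy. Then the barrier, counted from the separated molecules, rises by 3.2 kcal/mol on the way from the gas phase into a conductor-like polarizable continuum model of acetonitrile, at B3LYP-D3(BJ)/def2-SVP, in electronic energy. Finally, the barrier, counted from the separated molecules, rises by 3.6 kcal/mol on the way from the gas phase into the SMD (solvation model based on density) continuum model of acetonitrile, at B3LYP-D3(BJ)/def2-SVP, in electronic energy.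

The step leads to the product ring. The path ends with a -18.2 kcal/mol reaction energy at B3LYP-D3(BJ)/def2-SVP in the gas phase, in electronic energy, between the minima at the two ends of the path. The step shows a -21.3 kcal/mol reaction energy at ωB97M-V/def2-TZVP//B3LYP-D3(BJ)/def2-SVP in the gas phase, in electronic energy, between the minima at the two ends of the path. The calculation also has a -30.0 kcal/mol reaction energy at ωB97M-V/def2-TZVP//B3LYP-D3(BJ)/def2-SVP in the gas phase, in electronic energy, between the separate, relaxed molecules of the two sides.

The blind forecast of -18.0 kcal/mol for the reaction energy in electronic energy between the separate, relaxed molecules of the two sides at ωB97M-V/def2-TZVP//B3LYP-D3(BJ)/def2-SVP in the gas phase turned out 12.0 kcal/mol too high.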